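Read the groups off `Cl[C:6]1=[CH:9][CH2:1][CH2:7][CH:11]=[CH:2]1.Cl[C:3]#[CH:5]>>Cl[c:6]1[cH:9][cH:1][cH:7][cH:11][cH:2]1.Cl[CH:3]=[CH2:5]`: the six-membered ring carries a chlorine on C6, and the alkyne carries a chlorine on C3 and a hydrogen on C5. As drawn, from left to right, this step is a transfer of two hydrogens from a cyclohexadiene to an alkyne, drawn as one step. The two ring carbons that give up hydrogen are neighbours, the methylene groups C1 and C7, joined by a single bond. Next to them lie the ends of the diene: C9 is bonded to C1, and C11 is bonded to C7. The diene's double bonds are C6-C9 and C11-C2, linked through C2-C6, which puts the chlorine on an inner diene carbon. On the ring side, H1-C1 breaks and C7-H7 breaks. On the alkyne side, H1-C5 forms at the hydrogen-bearing carbon, and H7-C3 forms at the chlorine-bearing carbon. What is new in the products is a benzene ring, in chlorobenzene, and a carbon-carbon double bond between C5 and C3, in vinyl chloride, where C3 now bears chlorine and the former H7, and C5 bears two hydrogens, one of them the former H1. Both barriers are electronic energies in the gas phase, counted from the separated molecules, on geometries from B3LYP-D3(BJ)/def2-SVP. From B3LYP/def2-SVP to B3LYP-D3(BJ)/def2-SVP this step's barrier goes from 27.1 kcal/mol to 21.9 kcal/mol: by -5.2 kcal/mol. For that change the class's median is -5.3 kcal/mol over 46 steps computed alike; eight of ten lie between -6.9 kcal/mol and -4.4 kcal/mol; this step lies inside that span. For a next step computed alike, put the B3LYP-D3(BJ)/def2-SVP barrier at the B3LYP/def2-SVP barrier plus the class's median, allowance 1.6 kcal/mol: in eight of ten cases or more a counted step stayed within the allowance. If nothing is added, this step's barrier at B3LYP/def2-SVP is 5.2 kcal/mol off the one at B3LYP-D3(BJ)/def2-SVP; the class's median added gives a sum of 21.8 kcal/mol, 0.1 kcal/mol away: within the allowance. This step is itself among the 46 steps counted. B3LYP-D3(BJ)/def2-SVP puts this step's barrier too low: on the same geometries ωB97M-V/def2-TZVP gives 32.8 kcal/mol.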